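Let us begin with the bonds in `C[S@H+:6][Si-:9](c1ccccc1)c1ccccc1>>C[S:6][SiH:9](c1ccccc1)c1ccccc1`: Si9-H6 forms and S6-H6 breaks. The step drawn here, read from left to right, is a shift of a hydrogen from sulfur to silicon in the Lewis adduct of a silylene with a single thiol molecule, the second half of the insertion into the S-H bond, computed in the gas phase. On the left, S6 carries a methyl group, H6 and Si9, and Si9 carries two phenyl groups besides. S6 is drawn with a formal plus charge and Si9 with a formal minus charge. On the right, both atoms are drawn neutral, S6 keeps its methyl group, and Si9 holds the former H6 and both phenyl groups. So H6 moves between two atoms that are bonded to each other, and the drawing has a single bond between S6 and Si9 on both sides.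

We will want bond orders and charges shortly, and bond orders are Wiberg bond orders in the IAO basis and charges are IAO charges, at B3LYP-D3(BJ)/def2-SVP. Now we have three questions for the transition state. How long are the two bonds to H6 there? How far has each of them come? And what happens to the charges on the three atoms, given that the formal charges vanish from the drawing?

Take the distances. We start from S6-H6 at 1.35 Å at the reactant end of the path. The optimised transition state has lengths of 1.68 Å for Si9-H6 and 1.61 Å for S6-H6 at the transition state. Where the path ends, we read Si9-H6 at 1.49 Å at the product end of the path.

Now for how far each bond has come. We find a bond order of 0.50 for Si9-H6 at the transition state beside a bond order of 0.46 for S6-H6. The link between S6 and Si9 has a bond order of 0.68 for Si9-S6. Si9-H6 has made 56% of its change in bond order, and S6-H6 has made 55% of its change in bond order. At the transition state, Si9-H6 and S6-H6 are about equally far along. This is a central transition state, and along the path the bonds change in one stage.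

On to the charges, atom by atom. The path opens with Si9 with a charge of 0.26 e at the reactant end of the path, S6 with a charge of 0.19 e and H6 with a charge of 0.10 e. The same three atoms then show Si9 with a charge of 0.47 e at the transition state, S6 with a charge of -0.05 e and H6 with a charge of 0.06 e.

How high is the climb to this point? Unless something else is named, an energy here is an electronic energy at ωB97M-V/def2-TZVP on geometries from B3LYP-D3(BJ)/def2-SVP in the gas phase and a barrier is counted from the reactant at its lowest located minimum. The calculation finds a 16.1 kcal/mol barrier above the reactant at its lowest located minimum, in electronic energy at ωB97M-V/def2-TZVP//B3LYP-D3(BJ)/def2-SVP in the gas phase. And where does the step end? It closes with a reaction energy that comes to -49.8 kcal/mol between the reactant and the product, each at its lowest located minimum, in electronic energy at ωB97M-V/def2-TZVP//B3LYP-D3(BJ)/def2-SVP in the gas phase.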